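`Br[c:9]1o[cH:6][cH:8][cH:7]1.C1CC1[CH:3]=[O:2]>>Br[C@:9]12O[C@H:6]([CH:8]=[CH:7]1)[O:2][C@H:3]2C1CC1`

`CO[c:9]1o[cH:6][cH:8][cH:7]1.C1CC1[CH:3]=[O:2]>>CO[C@:9]12O[C@H:6]([CH:8]=[CH:7]1)[O:2][C@H:3]2C1CC1`

The two reactions shown share their class: either one, taken from left to right as drawn, is a hetero-Diels-Alder reaction of a diene with a heterodienophile.

One change between the two: the bromo member has a bromine atom on C9 where the methoxy member has a methoxy group. Left-hand side, each member: that substituted furan plus cyclopropanecarbaldehyde, two separate molecules. In the furan, C9 and C6 flank the ring oxygen, with C7 bonded to C9 and C8 bonded to C6. In the aldehyde, C3 carries the cyclopropyl ring and is double-bonded to O2. Right-hand side, each member: one bicyclic molecule. New on this side are the C9-C3 and C6-O2 bonds. A ring of six atoms closes through C9, C3, O2, C6, C8 and C7, and the furan oxygen now bridges C9 and C6. Gone are the double bonds C3-O2, C9-C7 and C8-C6: each drops to a single bond. C7-C8 rises to a double bond. Note for later: the changed group sits directly on an atom whose bonds change, on both sides. On the right, C9 bears that group, the bridging oxygen, C7 and C3.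

Lower means more negative or less positive, and a lower member is named only where the two differ by more than 1.0 kcal/mol; both reaction energies are defined alike: the difference between the separate, relaxed molecules of the two sides, with the left-hand side subtracted; the four numbers rest on the structures optimised at B3LYP-D3(BJ)/def2-SVP, on which the harmonic frequencies are computed at the same level; the reaction energies compared come from the single level B3LYP-D3(BJ)/def2-SVP, for the gas phase; the conditions behind a free energy are an ideal gas at 1 atm for each molecule, and 298.15 K; two molecules end as one in both reactions: translation and rotation are given up for vibration, a loss of entropy that the free energy counts and the electronic energy does not.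

In electronic energy the bromo member shows a reaction energy of 6.5 kcal/mol, the methoxy member one of 5.8 kcal/mol; with a difference of 0.7 kcal/mol no lower member is named.

In free energy the reaction energy of the bromo member is 24.0 kcal/mol and that of the methoxy member 22.9 kcal/mol: the methoxy member is lower in reaction energy by 1.1 kcal/mol.

On paper, the methoxy member's reaction forwards and the bromo member's backwards add up to an exchange, whose energy is the methoxy member's reaction energy less the bromo member's.

From electronic energy to free energy, +17.5 kcal/mol is the shift of the bromo member's reaction energy and +17.1 kcal/mol that of the methoxy member's; the difference reads -0.7 kcal/mol in electronic energy and -1.1 kcal/mol in free energy and so changes by 0.4 kcal/mol.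

The count for this class covers 479 pairs built from 470 reactions: a reaction energy shifts by 18.9 kcal/mol in the median, a difference by 0.3 kcal/mol (sizes only); eight in ten differences change by 0.7 kcal/mol at most; of 337 pairs with a lower member in electronic energy, that member is still the lower in free energy in 317, the other one in none, and the call is too close in 20; this pair is one of the pairs counted for the class.

For a pair of the class that was not counted, the difference in electronic energy serves as the estimate in free energy, to within 0.7 kcal/mol eight times out of ten; the ranking is kept in 317 of 337 ranked pairs; single reaction energies are shifted at least twice as much, 18.9 kcal/mol against 0.3 kcal/mol in the median; what is measured is the change of the kind of energy, not the error of the harmonic treatment.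

This pair: a change of 0.4 kcal/mol in the difference, within the 0.7 kcal/mol that covers eight pairs in ten; the call is too close in electronic energy; in free energy the lower reaction energy belongs to the methoxy member.

How often such an estimate holds was counted on some computed cases of the class; for further cases it may hold less often.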